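In `C[N+:9](C)([C@H:8](C1CC1)[CH:6]=[CH2:1])[O-:7]>>C[N:9](C)[O:7][CH2:1]/[CH:6]=[CH:8]/C1CC1`, the bond to be made is C1-O7 and the bond to be broken is C8-N9. As drawn, from left to right, this step is a [2,3]-Meisenheimer rearrangement of an allylic amine oxide. The reactant is an amine oxide, neutral overall, with two formal charges: N9 carries the positive charge and O7, a terminal oxygen, the negative one. Besides O7, N9 bears two methyl groups and C8. C8 is a stereocentre and bears one hydrogen, a cyclopropyl group and the vinyl carbon C6. C6 carries one hydrogen and is doubly bonded to C1, a methylene end with two hydrogens. O7 and C1 are the two ends of the five-atom chain O7, N9, C8, C6, C1. Along that chain the C1-C6 double bond drops to a single bond and C6-C8 rises to a double bond. The product has no formal charges. In it O7 is an oxygen bonded to N9 and C1, and N9 is a neutral amine nitrogen bearing O7 and the two methyl groups. C1 is now a methylene carbon bearing O7 and C6, and C8 is an alkene carbon bearing one hydrogen and the cyclopropyl group. Across the new C6-C8 double bond, C1 and the cyclopropyl group stand trans. In this class one molecule passes through the saddle point; its barriers here are measured from the reactant at its lowest located minimum, at B3LYP-D3(BJ)/def2-SVP, on that level's own geometries and harmonic frequencies, the gas ideal at 1 atm, 298.15 K. A free energy of activation holds more than the electronic barrier: the changes in zero-point energy and thermal enthalpy, and the entropy change times minus the temperature. This step's barrier: 9.9 kcal/mol in electronic energy, 8.9 kcal/mol in free energy; the correction is -1.0 kcal/mol. 91 steps of the class are counted: their median correction is -1.2 kcal/mol, and four of five run from -2.1 kcal/mol to -0.3 kcal/mol; this step's correction lies inside that range. Take 1.2 kcal/mol off a further step's electronic barrier to estimate its barrier in free energy; of the class's counted steps at least four in five lay within the margin, 0.9 kcal/mol. For this step the median correction gives 8.7 kcal/mol, the computed barrier 8.9 kcal/mol: a gap of 0.2 kcal/mol, inside the margin. This step's electronic barrier is better taken from ωB97M-V/def2-TZVP, which on the same geometries gives 20.9 kcal/mol.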